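The structure `[CH2:5]=[CH:2][O:6][C@H:9]([CH:3]=[CH2:4])C(=O)NC` is an ether with two different carbons on its oxygen, O6. On one side stands C2, part of a vinyl group whose methylene end is C5. On the other side stands C9, a stereocentre that bears one hydrogen, a second vinyl group made of C3 and its methylene end C4, and a methylamide group attached through its carbonyl carbon. The chain C5, C2, O6, C9, C3, C4 contains six atoms, and its two methylene ends are the atoms that join. The methylamide group is the one substituent on this chain, and it sits on C9, the carbon at which O6-C9 breaks.

The Claisen rearrangement is drawn in full as `CNC(=O)[C@H:9]([O:6][CH:2]=[CH2:5])[CH:3]=[CH2:4]>>CNC(=O)/[CH:9]=[CH:3]\[CH2:4][CH2:5][CH:2]=[O:6]`. C5-C4 forms and O6-C9 breaks. C2-O6 rises to a double bond, and so does C9-C3. C5-C2 drops to a single bond, and so does C3-C4. The product is an aldehyde at C2, with the amide group on the new alkene of C9 and C3.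

All four paths change these same bonds, and at each transition state the reacting atoms form a ring of six. The paths differ by name: boat Z-alkene, chair E-alkene, boat E-alkene and chair Z-alkene. The Z-alkene product is `CNC(=O)/[CH:9]=[CH:3]\[CH2:4][CH2:5][CH:2]=[O:6]` and the E-alkene product is `CNC(=O)/[CH:9]=[CH:3]/[CH2:4][CH2:5][CH:2]=[O:6]`. The boat Z-alkene and chair E-alkene paths start from `[CH2:5]=[CH:2][O:6][C@H:9]([CH:3]=[CH2:4])C(=O)NC`. The boat E-alkene and chair Z-alkene paths start from `[CH2:5]=[CH:2][O:6][C@@H:9]([CH:3]=[CH2:4])C(=O)NC`, drawn with the opposite configuration at C9. The two reactant drawings are mirror images, and either enantiomer can take any of the four paths.

The forecaster reasoned that a chair would avoid eclipsing the two partial bonds. The forecaster expected that the amide group could take a pseudo-equatorial position on the way to the E-alkene, which would give the lowest of the four paths. It reasoned that a chair leading to the Z-alkene would force the amide group pseudo-axial, and that this path should come next. The forecaster argued that a boat would eclipse the two partial bonds, and that this penalty should exceed the axial-equatorial difference of one substituent. It reasoned that placing the amide group inward in a boat should add further cost, and that the boat Z-alkene path should sit above the boat E-alkene path. The forecaster expected that the order would run chair E-alkene, chair Z-alkene, boat E-alkene, boat Z-alkene.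

The level is ωB97M-V/def2-TZVP//B3LYP-D3(BJ)/def2-SVP in the gas phase and the energies are given in electronic energy, unless something else is named; a barrier is counted from the reactant at its lowest located minimum. The blind forecast that the barriers would rise in the order the chair E-alkene path, the chair Z-alkene path, the boat E-alkene path and the boat Z-alkene path holds as far as the calculation tells them apart: in rising order of the barrier in electronic energy above the reactant at its lowest located minimum at ωB97M-V/def2-TZVP//B3LYP-D3(BJ)/def2-SVP in the gas phase: the chair E-alkene path, 32.9 kcal/mol, and the chair Z-alkene path, 33.3 kcal/mol, about the same; the boat E-alkene path, 37.7 kcal/mol, and the boat Z-alkene path, 37.8 kcal/mol, about the same.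

Within the chair pair, the barrier in electronic energy above the reactant at its lowest located minimum at ωB97M-V/def2-TZVP//B3LYP-D3(BJ)/def2-SVP in the gas phase of the chair Z-alkene path and that of the chair E-alkene path lie 0.4 kcal/mol apart, which counts as about the same. The chair E-alkene path and the chair Z-alkene path lie too close to name a winner. Across the two shapes, the barrier in electronic energy above the reactant at its lowest located minimum at ωB97M-V/def2-TZVP//B3LYP-D3(BJ)/def2-SVP in the gas phase of the chair E-alkene path lies 4.9 kcal/mol below that of the boat Z-alkene path. Set against the boat E-alkene path, the barrier in electronic energy above the reactant at its lowest located minimum at ωB97M-V/def2-TZVP//B3LYP-D3(BJ)/def2-SVP in the gas phase of the chair E-alkene path lies 4.8 kcal/mol below that of the boat E-alkene path. The series as a whole spans a range of 4.9 kcal/mol between the lowest and the highest value of the barrier in electronic energy above the reactant at its lowest located minimum at ωB97M-V/def2-TZVP//B3LYP-D3(BJ)/def2-SVP in the gas phase in the series. Now the two sides of each reaction: in rising order of the reaction energy in electronic energy between the separate, relaxed molecules of the two sides at ωB97M-V/def2-TZVP//B3LYP-D3(BJ)/def2-SVP in the gas phase: the boat Z-alkene path, -18.2 kcal/mol, and the chair Z-alkene path, -18.2 kcal/mol, and the boat E-alkene path, -18.1 kcal/mol, and the chair E-alkene path, -18.1 kcal/mol, about the same.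

Bond orders are Wiberg bond orders in the IAO basis and charges are IAO charges, at B3LYP-D3(BJ)/def2-SVP. How far has each path come at its transition state? The two forming and breaking bonds have made 41% of their change in bond order on average at the transition state of the boat Z-alkene path, and the transition state of the boat Z-alkene path is central. At the transition state of the boat Z-alkene path, C5-C4 is less advanced than O6-C9. The chair E-alkene path is the next to examine. The two forming and breaking bonds have made 41% of their change in bond order on average at the transition state of the chair E-alkene path, and the transition state of the chair E-alkene path is central. At the transition state of the chair E-alkene path, C5-C4 is less advanced than O6-C9. The boat E-alkene path comes third in this survey. The two forming and breaking bonds have made 43% of their change in bond order on average at the transition state of the boat E-alkene path, and the transition state of the boat E-alkene path is central. O6-C9 is further along than C5-C4 at the transition state of the boat E-alkene path. The chair Z-alkene path remains. The two forming and breaking bonds have made 39% of their change in bond order on average at the transition state of the chair Z-alkene path, and the transition state of the chair Z-alkene path is early. At the transition state of the chair Z-alkene path, O6-C9 is further along than C5-C4.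

The balance between the two bonds can be set side by side as well: in rising order of the synchronicity at the transition state: the boat E-alkene path, 0.56, and the boat Z-alkene path, 0.57, about the same; the chair E-alkene path, 0.64, and the chair Z-alkene path, 0.68, about the same. The charges allow one more comparison, at the oxygen. The boat pair shows a charge of -0.44 e on O6 at the transition state of the boat Z-alkene path and a charge of -0.46 e on O6 at the transition state of the boat E-alkene path. The chair pair shows a charge of -0.44 e on O6 at the transition state of the chair E-alkene path and a charge of -0.42 e on O6 at the transition state of the chair Z-alkene path.

A second set of barriers stands beside the first. For the boat pair the calculation also gives a barrier on the boat Z-alkene path of 30.1 kcal/mol in electronic energy above the reactant at its lowest located minimum at B3LYP-D3(BJ)/def2-SVP in the gas phase and a barrier on the boat E-alkene path of 29.9 kcal/mol in electronic energy above the reactant at its lowest located minimum at B3LYP-D3(BJ)/def2-SVP in the gas phase. Beside them stand a barrier on the chair E-alkene path of 26.5 kcal/mol in electronic energy above the reactant at its lowest located minimum at B3LYP-D3(BJ)/def2-SVP in the gas phase and a barrier on the chair Z-alkene path of 26.9 kcal/mol in electronic energy above the reactant at its lowest located minimum at B3LYP-D3(BJ)/def2-SVP in the gas phase.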